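A cyano group and a primary amide group stand directly on reacting carbons in `C/[N+:3]([CH2-:2])=[CH:5]/C#N.NC(=O)[CH:6]=[CH2:8]>>C[N:3]1[CH2:2][CH2:8][C@H:6](C(N)=O)[C@H:5]1C#N`. As drawn, from left to right, this step is a 1,3-dipolar cycloaddition of an azomethine ylide to an alkene. The ylide, `C/[N+:3]([CH2-:2])=[CH:5]/C#N`, is an open chain of three reacting atoms: C2, N3 and C5. N3 carries the formal positive charge and a methyl group, and it is joined by a double bond to C5. C2 is a methylene end with the formal negative charge and two hydrogens. C5 bears one hydrogen and the cyano group, whose carbon is attached directly to it. The alkene, `NC(=O)[CH:6]=[CH2:8]`, offers two reacting atoms. C6 bears one hydrogen and the carbonyl carbon of the primary amide group, and C8 is an unsubstituted terminal methylene. The labels pair the ends of the two molecules: C5, the end with the cyano group, meets C6, the end with the amide group, and the methylene end C2 meets the methylene end C8. Two bonds form, C5-C6 and C2-C8, and C6-C8 and N3-C5 each drop to a single bond. Every atom of both molecules is kept in the product. That product, `C[N:3]1[CH2:2][CH2:8][C@H:6](C(N)=O)[C@H:5]1C#N`, is a neutral pyrrolidine, a saturated five-membered ring with one nitrogen, closed by the two new bonds. The ring nitrogen N3 bears the methyl group. C5 now bears the cyano group and C6 the amide group, on neighbouring ring carbons, each a stereocentre with its configuration as drawn, and C2 and C8 are ring methylene groups. Barriers from the complex of the two partners, in electronic energy, in the gas phase, on geometries optimised at B3LYP-D3(BJ)/def2-SVP. The barriers here count from the complex to which the two molecules first bind: at B3LYP-D3(BJ)/def2-SVP it lies 13.2 kcal/mol below them, and from them the barrier would read -9.9 kcal/mol, a negative number. Keep basis-set superposition in mind: with a double-zeta basis, partners that sit close use each other's basis functions, so the complex and the saddle point both come out a few kcal/mol too low relative to the separated molecules. At B3LYP-D3(BJ)/def2-SVP this step's barrier is 3.3 kcal/mol, at B3LYP-D3(BJ)/def2-TZVP 4.4 kcal/mol: a move by +1.1 kcal/mol. The 308 steps of its class computed alike show +1.4 kcal/mol in the median for that change, eight of ten between +0.8 kcal/mol and +1.9 kcal/mol: this step lies inside that span. Add the class's median to a barrier at B3LYP-D3(BJ)/def2-SVP: in eight of ten or more of these steps the sum lay within 0.6 kcal/mol of the barrier at B3LYP-D3(BJ)/def2-TZVP; on a next step of the class allow for as much. On this step itself 3.3 kcal/mol with the median added gives 4.7 kcal/mol, 0.3 kcal/mol from the 4.4 kcal/mol at B3LYP-D3(BJ)/def2-TZVP: within that allowance; with nothing added the two barriers lie 1.1 kcal/mol apart; this step is one of the 308 steps counted.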